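`O=[C:1]1[CH2:4][C@:7](c2ccccc2)(c2ccccc2F)[O:2]1>>O=[C:1]=[O:2].Fc1ccccc1[C:7](c1ccccc1)=[CH2:4]`

`O=[C:1]1[CH2:4][C@:7](c2ccccc2)(c2cccnc2)[O:2]1>>O=[C:1]=[O:2].c1ccc([C:7](c2cccnc2)=[CH2:4])cc1`

The two reactions shown share their class: either one, taken from left to right as drawn, is a loss of carbon dioxide from a beta-lactone ([2+2] cycloreversion to an alkene).

Both reactions have the same frame: the left-hand side is one molecule with a four-membered ring of three carbons and one oxygen, and the right-hand side is two molecules, carbon dioxide and an alkene. In both, C1 is the ring carbon that carries the carbonyl oxygen, C4 is the ring methylene, O2 is the ring oxygen, and C7 is the ring carbon that carries a phenyl group and one further group. The same bonds change in the two members. C4-C1 breaks and C7-O2 breaks, and the right-hand side has no four-membered ring. C4-C7 rises to a double bond, and O2-C1 rises to a double bond. On the right-hand side, C1 and O2 belong to carbon dioxide, while C4 and C7 are the two ends of the alkene. The one group that is changed is that further group on C7: the 2-fluorophenyl member has a 2-fluorophenyl group there, and the 3-pyridyl member has a 3-pyridyl group. On each side of each reaction the group is bonded directly to C7, an atom whose bonds change. In the 2-fluorophenyl member, the fluorine is on the ring carbon next to the one bonded to C7. In the 3-pyridyl member, one ring carbon stands between the nitrogen and the ring carbon bonded to C7.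

Neither the kind of energy nor the level changes: each number is an electronic reaction energy at B3LYP-D3(BJ)/def2-SVP; for both members the reaction energy is taken between the separate, relaxed molecules of the two sides, right-hand side less left-hand side; a difference of 1.0 kcal/mol or less is too close to call; above that, the lower reaction energy is the more negative or less positive one; the structures of reactants and products were optimised once, in the gas phase, and both media use them. The reaction energies in the gas phase are -9.8 kcal/mol (the 2-fluorophenyl member) and -12.2 kcal/mol (the 3-pyridyl member); the difference comes to 2.4 kcal/mol, and the lower value belongs to the 3-pyridyl member. For the reaction energy in a conductor-like polarizable continuum model of toluene the calculation returns -9.3 kcal/mol for the 2-fluorophenyl member and -11.0 kcal/mol for the 3-pyridyl member; the 3-pyridyl member's reaction energy is the lower of the two, by 1.7 kcal/mol. On paper, the 3-pyridyl member's reaction forwards and the 2-fluorophenyl member's backwards add up to an exchange, whose energy is the 3-pyridyl member's reaction energy less the 2-fluorophenyl member's. The step from the gas phase to the conductor-like model of toluene changes the reaction energy of the 2-fluorophenyl member by +0.5 kcal/mol and that of the 3-pyridyl member by +1.2 kcal/mol; the difference between the two changes by 0.7 kcal/mol, from -2.4 kcal/mol to -1.7 kcal/mol. The count for this class covers 196 pairs built from 106 reactions: the median shift of a reaction energy is 1.4 kcal/mol in size, the median change of a difference 0.3 kcal/mol; eight in ten differences change by 0.5 kcal/mol or less; 140 pairs can be ranked in the gas phase, and in the conductor-like model of toluene the ranking is unchanged in 133, reversed in none and lost, as too close, in 7; that count includes this pair. In the case of one more pair from this class, take the difference in the conductor-like model of toluene to be its value in the gas phase: within 0.5 kcal/mol of that value eight times out of ten; in 133 of the 140 ranked pairs the lower member stays the same; one reaction energy alone shifts by 1.4 kcal/mol in the median, at least double the 0.3 kcal/mol of a difference; what is measured is the change of medium, not the error of the continuum model. Carried over unchanged, this pair's difference would be off by 0.7 kcal/mol, outside the 0.5 kcal/mol allowed; in the gas phase as in the conductor-like model of toluene, the lower reaction energy belongs to the 3-pyridyl member.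

How often such an estimate holds was counted on some computed cases of the class; for further cases it may hold less often.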